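Look with me at the reaction as drawn: `FC(F)(F)[C:4]([CH:3]=[CH2:7])=[CH2:8].FC[CH:5]=[O:9]>>FC[C@H:5]1[CH2:8][C:4](C(F)(F)F)=[CH:3][CH2:7][O:9]1`. The diene `[CH2:7]=[CH:3][C:4](=[CH2:8])C(F)(F)F` carries its trifluoromethyl group on C4, and C4 is bonded to the methylene end C8. The aldehyde `[O:9]=[CH:5]CF` has a fluorine on the carbon next to C5, the aldehyde carbon. In the other member the aldehyde is `CN(C)C(=O)C[CH:5]=[O:9]`, and a dimethylcarbamoyl group stands on that same carbon in place of the fluorine. Is the changed group on a reacting atom? It stands next to one. The diene is identical in both members. You can read the bond changes straight off the drawing: C8-C5 forms, C7-O9 forms, C5-O9, C3-C7 and C4-C8 drop to single bonds, C3-C4 rises to a double bond, and the product holds a ring of six atoms.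

What can you work out from the structures alone? One would expect C5 to be the electrophilic site, and the rate should depend on how much positive character C5 can bear. The forecaster reasoned that a fluorine on the adjacent carbon would make C5 more electrophilic. The forecaster argued that the amide nitrogen would donate into its own carbonyl, and that the pull on C5 would be gentler than that of fluorine. It concluded that the fluoro member would have the lower barrier, and it guessed a figure for the gap.

Now the energies: what follows is electronic energy at ωB97M-V/def2-TZVP on geometries from B3LYP-D3(BJ)/def2-SVP in the gas phase, with each barrier counted from the separated molecules, wherever nothing else is named. Each member's transition state is the exo one; the endo paths are not compared here. The blind forecast that the fluoro member would have the lower barrier holds: the barrier in electronic energy above the separated molecules at ωB97M-V/def2-TZVP//B3LYP-D3(BJ)/def2-SVP in the gas phase for the dimethylcarbamoyl member, 26.3 kcal/mol, is higher than that for the fluoro member, 23.8 kcal/mol. Between the two members, the barrier in electronic energy above the separated molecules at ωB97M-V/def2-TZVP//B3LYP-D3(BJ)/def2-SVP in the gas phase of the fluoro member lies 2.5 kcal/mol below that of the dimethylcarbamoyl member. As for the size of that gap, the blind forecast of 1.5 kcal/mol for the gap by which the fluoro member would lie below the other, both barriers taken in electronic energy above the separated molecules at ωB97M-V/def2-TZVP//B3LYP-D3(BJ)/def2-SVP in the gas phase, came out 1.0 kcal/mol too small, which counts as a hit.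

Now open each transition state and ask about the bonds. Start at C5, the atom next to the change, where C8-C5 forms, then move to C7-O9 at the other end of the ring. What do you need in order to read them? Bond orders are Wiberg bond orders in the IAO basis and charges are IAO charges, at B3LYP-D3(BJ)/def2-SVP. Side by side, the two members are about the same in the C8-C5 distance, the C7-O9 distance, the charge on C8, the charge on C7, the charge on C5 and the charge on O9, all at the transition state.

And where does each member stand along its path? The transition state of the fluoro member is early, while the transition state of the dimethylcarbamoyl member is central.

Where does the step end? The reaction energy in electronic energy between the separate, relaxed molecules of the two sides at ωB97M-V/def2-TZVP//B3LYP-D3(BJ)/def2-SVP in the gas phase for the dimethylcarbamoyl member, -32.2 kcal/mol, and that for the fluoro member, -33.0 kcal/mol, are about the same.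

Here is one last comparison for you to weigh: the barrier in electronic energy above the separated molecules at B3LYP-D3(BJ)/def2-SVP in the gas phase for the fluoro member, 17.1 kcal/mol, is lower than that for the dimethylcarbamoyl member, 20.1 kcal/mol.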